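Which bonds have to be made and broken when these two molecules meet: `[CH:8]#[N+:9][CH2-:5].N#C[C:1]1=[CH:4]CCC1>>N#C[C@:1]12CCC[C@H:4]1[CH2:5][N:9]=[CH:8]2`?

The step drawn here, read from left to right, is a 1,3-dipolar cycloaddition of a nitrile ylide to an alkene.

Two bonds have to be made, C8-C1 and C5-C4. C1-C4 drops to a single bond. Every connection drawn in the two starting molecules remains in the product, so nothing has to be broken outright.

Now the two molecules. The ylide is a chain of three heavy atoms. C8, at one end, carries one hydrogen and is triply bonded to N9, the central atom, which bears a formal positive charge. N9 is singly bonded to C5, a methylene end with a formal negative charge.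

The alkene is a cyclopentene ring with its double bond between C1 and C4. C1 carries the cyano group and C4 carries one hydrogen; the other three ring positions are methylene groups.

The two ends of the ylide, C8 and C5, pair with the two ends of that double bond: C8 joins C1, the carbon with the cyano group, and C5 joins C4, the carbon with the hydrogen.

New in the product, `N#C[C@@:1]12[CH:8]=[N:9][CH2:5][C@@H:4]1CCC2`, is a five-membered ring of C1, C4, C5, N9 and C8, which shares C1 and C4 with the cyclopentane ring. It has a carbon-nitrogen double bond between C8 and N9, and the product carries no formal charge. C1 is now a quaternary carbon, C4 a tertiary one, and both are stereocentres as drawn.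

B3LYP-D3(BJ)/def2-SVP, gas phase, for energies, geometries and harmonic frequencies alike; in this class two molecules meet at the saddle point, and both barriers count from the separated molecules.

Zero-point energy is what a molecule's vibrations keep at absolute zero; a barrier takes in its change from starting point to saddle point.

The barrier goes from 2.5 kcal/mol in electronic energy to 4.1 kcal/mol with zero-point energy: by +1.6 kcal/mol.

Four in five of 104 counted reactions of the class show a correction from +1.0 kcal/mol to +1.6 kcal/mol, median +1.4 kcal/mol.

Adding 1.4 kcal/mol to the electronic barrier of each of these reactions gave the one with zero-point energy to within 0.4 kcal/mol in at least four cases in five: the margin to keep.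

2.5 kcal/mol plus 1.4 kcal/mol makes 3.9 kcal/mol; computed: 4.1 kcal/mol; the gap, 0.2 kcal/mol, lies inside the margin.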